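`c1ccc([N-:9][N+:3]#[CH:6])cc1.COC[CH:8]=[CH2:2]`

The phenyl group sits on N9, the end nitrogen of the chain of N9, N3 and C6, and C6 carries a single hydrogen. N9 bears the formal negative charge and N3 the formal positive charge. In the alkene the methoxymethyl group sits on C8, while C2 is a bare methylene end. The reaction as drawn is `c1ccc([N-:9][N+:3]#[CH:6])cc1.COC[CH:8]=[CH2:2]>>COC[C@H:8]1[CH:6]=[N:3][N:9](c2ccccc2)[CH2:2]1`. As drawn, from left to right, this step is a 1,3-dipolar cycloaddition of a nitrile imine to an alkene. Two bonds form, C6-C8 and N9-C2, while C8-C2 drops to a single bond and N3-C6 drops from a triple to a double bond. The atoms C6, N3, N9, C2 and C8 thus make up a five-membered ring in the product, with the methoxymethyl group on the ring carbon C8 and the phenyl group on the ring nitrogen N9.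

From the structures one would expect the phenyl group to stabilise the dipole somewhat and so to raise the barrier. The forecaster judged that the methoxymethyl group would leave the double bond unactivated. It expected a barrier typical of this dipole with simple alkenes, above the values for strongly activated partners. The forecaster reasoned that trading two pi bonds for two new sigma bonds would release energy, and that the reactive dipole would make the gain larger than for a stable diene.

Now the height of the saddle point. The setting, unless another is named: electronic energy, ωB97M-V/def2-TZVP//B3LYP-D3(BJ)/def2-SVP, the gas phase, with a barrier measured from the separated molecules. The calculation finds a barrier that comes to 5.8 kcal/mol above the separated molecules, in electronic energy at ωB97M-V/def2-TZVP//B3LYP-D3(BJ)/def2-SVP in the gas phase. The blind forecast of 14.0 kcal/mol for the barrier in electronic energy above the separated molecules at ωB97M-V/def2-TZVP//B3LYP-D3(BJ)/def2-SVP in the gas phase turned out 8.2 kcal/mol too high.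

Two starting points lie on this path: the separated molecules and the complex of the two partners. The second start gives a barrier that comes to 10.8 kcal/mol above the complex of the two partners, in electronic energy at ωB97M-V/def2-TZVP//B3LYP-D3(BJ)/def2-SVP in the gas phase. Counted from the complex of the two partners the barrier in electronic energy at B3LYP-D3(BJ)/def2-SVP in the gas phase is 6.5 kcal/mol higher than counted from the separated molecules. One caution: in a basis of this size each partner borrows the other's basis functions once the two are close, which lowers the complex and the transition state by a few kcal/mol against the separated molecules (basis-set superposition).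

Now the level of theory, with the structures held as they are. Keeping the structures of the saddle point and of the minima on both sides as B3LYP-D3(BJ)/def2-SVP gave them, the barrier in electronic energy above the separated molecules in the gas phase is 2.6 kcal/mol at B3LYP-D3(BJ)/def2-SVP, 7.7 kcal/mol at B3LYP/6-31G(d), 4.8 kcal/mol at B3LYP-D3(BJ)/def2-TZVP and 5.8 kcal/mol at ωB97M-V/def2-TZVP. Taken singly, going from B3LYP-D3(BJ)/def2-SVP to B3LYP/6-31G(d)//B3LYP-D3(BJ)/def2-SVP, in electronic energy in the gas phase, raises the barrier, counted from the separated molecules, by 5.1 kcal/mol. Likewise, going from B3LYP-D3(BJ)/def2-SVP to B3LYP-D3(BJ)/def2-TZVP//B3LYP-D3(BJ)/def2-SVP, in electronic energy in the gas phase, raises the barrier, counted from the separated molecules, by 2.2 kcal/mol.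

The path leads on to the ring. The step ends with a reaction energy of -64.2 kcal/mol between the minima at the two ends of the path, in electronic energy at ωB97M-V/def2-TZVP//B3LYP-D3(BJ)/def2-SVP in the gas phase. A second level gives a reaction energy of -58.6 kcal/mol between the minima at the two ends of the path, in electronic energy at B3LYP-D3(BJ)/def2-SVP in the gas phase. The step also has a reaction energy of -69.2 kcal/mol between the separate, relaxed molecules of the two sides, in electronic energy at ωB97M-V/def2-TZVP//B3LYP-D3(BJ)/def2-SVP in the gas phase. The blind forecast of -52.0 kcal/mol for the reaction energy in electronic energy between the separate, relaxed molecules of the two sides at ωB97M-V/def2-TZVP//B3LYP-D3(BJ)/def2-SVP in the gas phase turned out 17.2 kcal/mol too high.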